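`CO[CH:2]=[CH2:7].FC(F)(F)c1cccc([C:10](=[O:8])[O:1][OH:3])c1`

A methoxy group sits on C2 of the double bond, and C7 is its methylene end. The peroxy acid carries H3 on its terminal oxygen O3. O1 joins O3 to the carbonyl carbon C10, O8 is the carbonyl oxygen, and a trifluoromethyl group stands on the benzene ring that bears C10. The step as drawn is `CO[CH:2]=[CH2:7].FC(F)(F)c1cccc([C:10](=[O:8])[O:1][OH:3])c1>>CO[C@@H:2]1[CH2:7][O:3]1.FC(F)(F)c1cccc([C:10]([OH:8])=[O:1])c1`.

The step drawn here, read from left to right, is an epoxidation of an alkene by a peracid (the Prilezhaev reaction).

On the right, O3 bridges C2 and C7, and the former H3 stands on O8. So C7-O3, C2-O3 and H3-O8 form, while O3-H3 and O3-O1 break.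

The forecaster reasoned that the methoxy group would push electron density into the double bond. It expected the largest occupied-orbital coefficient on C7. The forecaster thought that the trifluoromethyl group would weaken the oxygen-oxygen bond. Both partners should then be activated, and the barrier should be low.

The forecaster argued that an electron-rich alkene and a strongly exothermic step should give an early transition state. The forecaster thought that H3 would stay on O3 there. It expected H3 to slide to O8 only once the oxygen-oxygen bond had largely broken. The forecaster concluded that C7-O3 would change before O3-H3. The path should run in two stages: epoxide ring closure with oxygen-oxygen cleavage, then the hydrogen shift.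

Now the calculation. What follows is electronic energy at B3LYP-D3(BJ)/def2-SVP in the gas phase, with each barrier counted from the complex of the two partners, wherever nothing else is named. Bond orders are Wiberg bond orders in the IAO basis. The atoms to watch are C7, O3 and H3: at 2% of the stretch of the path in which the bonds change, the electronic energy at B3LYP-D3(BJ)/def2-SVP in the gas phase is 9.4 kcal/mol above the complex of the two partners, with C7-O3 at 2.36 Å (bond order 0.07), C2-O3 at 2.66 Å (0.04), H3-O8 at 1.76 Å (0.10), O3-H3 at 0.99 Å (0.75), O3-O1 at 1.51 Å (0.88).

Where does the transition state lie? The transition state is reached at 27% of the stretch of the path in which the bonds change. The blind forecast that the transition state would be early holds: the several forming and breaking bonds have made 23% of their change in bond order at the transition state, on average: by that measure (under 40% early, over 60% late) it is early; where it lies on the way, in per cent of the stretch, is another measure.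

How high is the barrier? The calculation finds a barrier of 25.3 kcal/mol at ωB97M-V/def2-TZVP//B3LYP-D3(BJ)/def2-SVP in the gas phase, in electronic energy, above the complex of the two partners. The path's own figure is a barrier of 16.1 kcal/mol at B3LYP-D3(BJ)/def2-SVP in the gas phase, in electronic energy, above the complex of the two partners. The blind forecast of 11.0 kcal/mol for the barrier in electronic energy above the complex of the two partners at B3LYP-D3(BJ)/def2-SVP in the gas phase lies 5.1 kcal/mol under the calculated value.

The next atoms to watch are O1 and H3: at 52% of the stretch of the path in which the bonds change, the electronic energy at B3LYP-D3(BJ)/def2-SVP in the gas phase is 6.2 kcal/mol above the complex of the two partners, with C7-O3 at 1.62 Å (bond order 0.77), C2-O3 at 2.20 Å (0.25), H3-O8 at 1.64 Å (0.18), O3-H3 at 1.03 Å (0.68), O3-O1 at 2.11 Å (0.16). The path goes on beyond the point at 52% of that stretch: the energy there is still 60.8 kcal/mol above the minimum at the product end of the path. The step has a reaction energy of -54.6 kcal/mol at B3LYP-D3(BJ)/def2-SVP in the gas phase, in electronic energy, between the minima at the two ends of the path.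

Do the bonds change together or one after the other? The blind forecast that C7-O3 would change before O3-H3 along the path holds: along the path C7-O3 changes before O3-H3. Around O3, along the path O3-H3 lags behind O3-O1. For H3, along the path H3-O8 and O3-H3 change together. O3-O1 has made half of its change by 29% of the stretch of the path in which the bonds change, and O3-H3 has made half of its change by 78% of that stretch. C7-O3 has made half of its change by 33% of that stretch, and C2-O3 has made half of its change by 77% of that stretch.

And the shape of the path? The blind forecast that the path would run in two stages does not hold: the path runs in one stage.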